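`CO[C:5]1=[CH:10][C@H:11]2[O:2][C:3](=O)[C@@H:7]1[C:8](C)=[C:4]2C(F)(F)F>>CO[c:5]1[cH:10][cH:11][c:4](C(F)(F)F)[c:8](C)[cH:7]1.O=[C:3]=[O:2]`

`CO[C:5]1=[CH:10][C@@H:11]2[O:2][C:3](=O)[C@H:7]1[C:8](C)=[C:4]2OC>>CO[c:5]1[cH:10][cH:11][c:4](OC)[c:8](C)[cH:7]1.O=[C:3]=[O:2]`

One class holds both reactions shown: taken from left to right as drawn, either one is a retro-Diels-Alder loss of carbon dioxide from the bicyclic adduct of a 2-pyrone and an alkyne.

The single change between the two structures is the group on C4: a trifluoromethyl group in the trifluoromethyl member, a methoxy group in the methoxy member. On the left-hand side of each reaction stands one bicyclic lactone, in which three two-atom bridges join the same two bridgehead carbons. The bridgeheads are C7 and C11; the bridges are C5-C10, C8-C4 and O2-C3, and each of the two carbon bridges carries a double bond. On the right-hand side stand two molecules: a trisubstituted benzene and carbon dioxide. In both reactions C7-C3 and C11-O2 break. O2-C3, a single bond in the lactone, rises to a double bond in carbon dioxide. C7-C5, C7-C8, C10-C11 and C11-C4, single on the left, gain double-bond character in the benzene ring, and C5-C10 and C8-C4, double on the left, become bonds of that ring. The changed group sits on C4, an end of both C8-C4 and C11-C4, so it stands on an atom whose ring bonds change. On the left-hand side it stands next to C11, one end of the broken C11-O2, and two bonds from C7, one end of the broken C7-C3. On the right-hand side it is a substituent of the benzene ring, still on C4, between C11 and C8.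

For both members the reaction energy is taken between the separate, relaxed molecules of the two sides, right-hand side less left-hand side; a difference of 1.0 kcal/mol or less is too close to call; above that, the lower reaction energy is the more negative or less positive one; what is compared throughout is the reaction energy at B3LYP-D3(BJ)/def2-SVP in the gas phase; structures are not part of the comparison: reactants and products are those of B3LYP-D3(BJ)/def2-SVP, and so are the harmonic frequencies; zero-point correction means adding, for each molecule, the energy that its harmonic vibrations keep at absolute zero. The trifluoromethyl member's reaction energy in electronic energy amounts to -44.5 kcal/mol, the methoxy member's to -45.6 kcal/mol: the methoxy member is lower in reaction energy by 1.1 kcal/mol. For the reaction energy in the zero-point-corrected energy the calculation returns -46.8 kcal/mol for the trifluoromethyl member and -47.9 kcal/mol for the methoxy member, so that the methoxy member lies 1.1 kcal/mol lower. The difference, the methoxy member's reaction energy less the trifluoromethyl member's, is what a formal exchange would cost or give: the methoxy member's reaction forwards together with the trifluoromethyl member's backwards. From electronic energy to the zero-point-corrected energy, -2.3 kcal/mol is the shift of the trifluoromethyl member's reaction energy and -2.3 kcal/mol that of the methoxy member's: the difference stays at -1.1 kcal/mol, the same to the tenth. From 245 reactions of this class 326 pairs were formed and counted: a pair's difference changes by a median of 0.1 kcal/mol, against 1.8 kcal/mol for a reaction energy alone, both as sizes; in eight pairs out of ten the change is 0.2 kcal/mol or less; a lower member can be named in electronic energy in 247 pairs: in the zero-point-corrected energy the same member is lower in 240, the other in none, and the call is too close in 7; that count includes this pair. For one more pair from the class, estimate the difference in the zero-point-corrected energy by the one in electronic energy; eight times out of ten the two lie within 0.2 kcal/mol; the ranking is kept in 240 of 247 ranked pairs; one reaction energy alone shifts by 1.8 kcal/mol in the median, at least double the 0.1 kcal/mol of a difference; what is measured is the change of the kind of energy, not the error of the harmonic treatment. In this pair the difference is the same to the tenth at both settings, within the rule's 0.2 kcal/mol; and the methoxy member keeps the lower reaction energy from electronic energy to the zero-point-corrected energy.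

How often such an estimate holds was counted on some computed cases of the class; for further cases it may hold less often.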